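Student: If a paper quotes one barrier for this cycloaddition, how far does that number depend on the level it was taken at?

Tutor: Begin with the two molecules as drawn. The diene `O=[N+]([O-])/[CH:6]=[CH:5]/[CH:7]=[CH2:2]` has a nitro group on C6, while its other end, C2, is a plain methylene carbon. The alkene `CO/[CH:3]=[CH:8]/C#N` has a methoxy group on C3 and a cyano group on C8. In the product `CO[C@H:3]1[CH2:2][CH:7]=[CH:5][C@@H:6]([N+](=O)[O-])[C@@H:8]1C#N` C2 is joined to C3 and C6 to C8, so a six-membered carbon ring closes. Two bonds form: C2-C3 forms between the methylene end and the methoxy-bearing carbon, and C6-C8 forms between the nitro-bearing and the cyano-bearing carbon. C7-C5 rises to a double bond. C2-C7 drops to a single bond, C5-C6 drops to a single bond, and C3-C8 drops to a single bond. At the saddle point the reacting atoms form a ring of six atoms, and the approach is exo.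

Before any energy, the convention: the level is B3LYP-D3(BJ)/def2-SVP in the gas phase and the energies are given in electronic energy, unless something else is named; a barrier is counted from the separated molecules. The saddle point and the minima on both sides were optimised there, and every other level is a single point on those structures.

How high is the climb at the geometry's own level? The calculation finds a 19.8 kcal/mol barrier in electronic energy above the separated molecules at B3LYP-D3(BJ)/def2-SVP in the gas phase. The ring closure comes with a reaction energy in electronic energy between the separate, relaxed molecules of the two sides at B3LYP-D3(BJ)/def2-SVP in the gas phase that comes to -37.4 kcal/mol.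

What happens when only the basis set is exchanged? The single points yield a 19.7 kcal/mol barrier in electronic energy above the separated molecules at B3LYP-D3(BJ)/6-31G(d)//B3LYP-D3(BJ)/def2-SVP in the gas phase. Set against B3LYP-D3(BJ)/def2-SVP, B3LYP-D3(BJ)/6-31G(d)//B3LYP-D3(BJ)/def2-SVP moves the barrier, counted from the separated molecules, by 0.1 kcal/mol, which counts as about the same, both in electronic energy in the gas phase. For the product side this level has a reaction energy in electronic energy between the separate, relaxed molecules of the two sides at B3LYP-D3(BJ)/6-31G(d)//B3LYP-D3(BJ)/def2-SVP in the gas phase that comes to -36.5 kcal/mol.

And with the other functional in the original basis set? Here the computed result is a 23.6 kcal/mol barrier in electronic energy above the separated molecules at ωB97X-D/def2-SVP//B3LYP-D3(BJ)/def2-SVP in the gas phase, along with a reaction energy in electronic energy between the separate, relaxed molecules of the two sides at ωB97X-D/def2-SVP//B3LYP-D3(BJ)/def2-SVP in the gas phase that comes to -45.0 kcal/mol. Set against B3LYP-D3(BJ)/def2-SVP, ωB97X-D/def2-SVP//B3LYP-D3(BJ)/def2-SVP raises the barrier, counted from the separated molecules, by 3.8 kcal/mol, both in electronic energy in the gas phase.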